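`[O:8]=[CH2:3].N[NH:9][CH2:6][CH3:5]`

Student: How high is the barrier of this step, and how far does that number differ from one level of theory to another?

Tutor: Begin with the ring of reacting atoms at the saddle point: six atoms, C3, O8, H9, N9, C6 and C5. The whole step reads `[O:8]=[CH2:3].N[NH:9][CH2:6][CH3:5]>>[OH:8][CH2:3][CH3:5].N[N:9]=[CH2:6]`. Around that ring, two atoms change partners. The methyl carbon C5 leaves C6 of `[CH3:5][CH2:6][NH:9]N` and binds to C3 of `[CH2:3]=[O:8]`: C3-C5 forms and C5-C6 breaks. The hydrogen H9 passes from N9 to O8: O8-H9 forms and H9-N9 breaks. C6-N9 rises to a double bond, and C3-O8 drops to a single bond. Out of this come `CCO` and `C=NN`.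

The saddle point and the minima on both sides were optimised at B3LYP-D3(BJ)/def2-SVP in the gas phase, and every other level here is a single point on those geometries. Two questions stand open. How high is the step at the level of the geometry? And what does each of the other levels give for the barrier and the reaction energy, and by how much does its barrier differ?

Unless something else is named, an energy here is an electronic energy at B3LYP-D3(BJ)/def2-SVP in the gas phase, and a barrier is counted from the separated molecules. For this step the calculation finds a barrier of 56.9 kcal/mol in electronic energy above the separated molecules at B3LYP-D3(BJ)/def2-SVP in the gas phase. Between the two sides of the reaction stands a reaction energy of -4.9 kcal/mol in electronic energy between the separate, relaxed molecules of the two sides at B3LYP-D3(BJ)/def2-SVP in the gas phase.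

Now the single points. Start with the level that shares its basis set with the geometry's own, where the saddle point has a barrier of 61.6 kcal/mol in electronic energy above the separated molecules at B3LYP/def2-SVP//B3LYP-D3(BJ)/def2-SVP in the gas phase. For the two sides, the step comes out with a reaction energy of -5.8 kcal/mol in electronic energy between the separate, relaxed molecules of the two sides at B3LYP/def2-SVP//B3LYP-D3(BJ)/def2-SVP in the gas phase. In electronic energy in the gas phase, the change from B3LYP-D3(BJ)/def2-SVP to B3LYP/def2-SVP//B3LYP-D3(BJ)/def2-SVP raises the barrier, counted from the separated molecules, by 4.8 kcal/mol.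

The remaining two levels share a different basis set. The first of them yields a barrier of 64.4 kcal/mol in electronic energy above the separated molecules at M06-2X/def2-TZVP//B3LYP-D3(BJ)/def2-SVP in the gas phase. Its value for the whole step is a reaction energy of -5.6 kcal/mol in electronic energy between the separate, relaxed molecules of the two sides at M06-2X/def2-TZVP//B3LYP-D3(BJ)/def2-SVP in the gas phase. In electronic energy in the gas phase, the change from B3LYP-D3(BJ)/def2-SVP to M06-2X/def2-TZVP//B3LYP-D3(BJ)/def2-SVP raises the barrier, counted from the separated molecules, by 7.5 kcal/mol.

The second of them yields a barrier of 65.7 kcal/mol in electronic energy above the separated molecules at ωB97M-V/def2-TZVP//B3LYP-D3(BJ)/def2-SVP in the gas phase. Its value for the whole step is a reaction energy of -4.3 kcal/mol in electronic energy between the separate, relaxed molecules of the two sides at ωB97M-V/def2-TZVP//B3LYP-D3(BJ)/def2-SVP in the gas phase. In electronic energy in the gas phase, the change from B3LYP-D3(BJ)/def2-SVP to ωB97M-V/def2-TZVP//B3LYP-D3(BJ)/def2-SVP raises the barrier, counted from the separated molecules, by 8.8 kcal/mol.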